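The forecaster could see the two drawn molecules, the product and the bonds that change. It could see no energy, no length and no optimised structure.

What do the structures say? Partner A is `[N-:9]=[N+:1]=[N:2]c1ccc(C(F)(F)F)cc1`, which bears N1, N2 and N9, and partner B is `[CH:3]#[C:6]C`, which bears C3 and C6. In partner A three nitrogen atoms stand in a row, N2 on the aryl ring, N1 in the middle with a formal positive charge, N9 at the end with a formal negative charge. The aryl ring bears a trifluoromethyl group opposite N2. In partner B, C6 bears the methyl group and C3 bears a hydrogen. N2-C6 forms and N9-C3 forms, so a ring of five atoms closes in the product `Cc1cnnn1-c1ccc(C(F)(F)F)cc1`.

How did the forecaster reason toward the barrier? The forecaster expected both new bonds to close through one transition state, with no intermediate. It reasoned that the cost would lie in bending the row of nitrogen atoms and bending the alkyne, set against the beginnings of the two new bonds. The forecaster thought that the trifluoromethyl group should help the alkyne donate into the azide somewhat, but that the electronic match with a plain alkyne would stay poor. The barrier was therefore expected to be on the high side for a cycloaddition.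

And the lengths? The forecaster mistook N9 for the more nucleophilic end of its partner, which in an azide is the substituted nitrogen, here N2, and judged C3 the more open end of the alkyne. It expected N9-C3 to be the closer contact at the transition state. On the same mistaken premise the forecaster thought that N2 would be the less reactive nitrogen, and it also thought that the aryl group and the methyl group would get in each other's way. The contact between N2 and C6 was expected to be the more distant one.

Where on the path would the saddle point lie? The forecaster pictured the new bonds as roughly midway in their making, with the payout of ring closure still to come. It guessed a central transition state.

Now the calculation, beginning with the geometry. The five reacting atoms form a ring at the saddle point, which has a single imaginary frequency of 407i cm-1. The optimised structure has N2-C6 measuring 2.31 Å at the transition state. The forecast of 2.35 Å for N2-C6 was 0.04 Å too long, which counts as a hit. The other contact is N9-C3 measuring 2.06 Å. On this second distance, the forecast of 2.15 Å for N9-C3 was 0.09 Å too long, which counts as a hit.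

How high is the climb? A word on conventions comes in here: energies are given in electronic energy at ωB97M-V/def2-TZVP//B3LYP-D3(BJ)/def2-SVP in the gas phase, unless something else is named, and a barrier is counted from the separated molecules. Splitting the barrier into parts at the level of the geometry, the 19.8 kcal/mol of electronic energy to distort partner A, the 8.3 kcal/mol of electronic energy to distort partner B and the electronic interaction energy of -14.1 kcal/mol between them add up to the barrier of 14.0 kcal/mol in electronic energy above the separated molecules at B3LYP-D3(BJ)/def2-SVP in the gas phase. The saddle point stands on a barrier in electronic energy above the separated molecules at ωB97M-V/def2-TZVP//B3LYP-D3(BJ)/def2-SVP in the gas phase that comes to 20.2 kcal/mol. The blind forecast of 26.0 kcal/mol for the barrier in electronic energy above the separated molecules at ωB97M-V/def2-TZVP//B3LYP-D3(BJ)/def2-SVP in the gas phase was 5.8 kcal/mol too high.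

How far have the bonds come at that point? For what follows, the charges are IAO charges and the bond orders are of Wiberg's kind, in the IAO basis, at B3LYP-D3(BJ)/def2-SVP. By this count N2-C6 has covered 19% of the way to its product bond order at the transition state, and N9-C3 has covered 27% of the way to its product bond order. Across the pair, the two forming bonds have made 23% of their change in bond order on average. As to the place of the saddle point on the path, the blind forecast that the transition state would be central does not hold: the saddle point is early.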